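`C[C:6](=[O:10])[C:3](C(F)(F)F)=[C:8]=[O:4].[CH:5]#[CH:2]`

C6 carries a methyl group and the carbonyl oxygen O10. Its neighbour C3 carries the trifluoromethyl group and is double-bonded to the ketene carbon C8, which holds O4. The partner is acetylene, with one hydrogen each on C5 and C2. As drawn, the reaction is `C[C:6](=[O:10])[C:3](C(F)(F)F)=[C:8]=[O:4].[CH:5]#[CH:2]>>C[c:6]1[o:10][cH:5][cH:2][c:8](=[O:4])[c:3]1C(F)(F)F`.

As drawn, from left to right, this step is a [4+2] cycloaddition of an alpha-oxoketene with an alkyne to a 4H-pyran-4-one.

Two bonds form, O10-C5 and C8-C2. The product `C[c:6]1[o:10][cH:5][cH:2][c:8](=[O:4])[c:3]1C(F)(F)F` has a six-membered ring, with O4 outside it on C8.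

The forecaster reasoned that the chain from O10 to C8 would be a reactive four-atom partner. It reasoned that C8 should be electrophilic and that the trifluoromethyl group should lower the barrier a little. The forecaster judged acetylene to be an unactivated partner that would pay distortion energy for losing its linear geometry. The forecaster concluded that the barrier would come from a balance of these two sides. For the reaction energy, the forecaster reasoned that two pi bonds would be traded for two new sigma bonds. It expected the conjugated ring of the product and the relief of the cumulene to add stabilization. It expected a strongly exothermic step.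

How high is the barrier, then? Unless something else is named, an energy here is an electronic energy at ωB97M-V/def2-TZVP on geometries from B3LYP-D3(BJ)/def2-SVP in the gas phase, and a barrier is counted from the separated molecules. The calculation gives a barrier of 22.4 kcal/mol in electronic energy above the separated molecules at ωB97M-V/def2-TZVP//B3LYP-D3(BJ)/def2-SVP in the gas phase. The blind forecast of 23.0 kcal/mol for the barrier in electronic energy above the separated molecules at ωB97M-V/def2-TZVP//B3LYP-D3(BJ)/def2-SVP in the gas phase came out 0.6 kcal/mol too high, which counts as a hit.

Now the other kinds of energy, one at a time. Zero-point energy is the first term to add, and that leaves a barrier of 23.5 kcal/mol in electronic energy with zero-point energy above the separated molecules at ωB97M-V/def2-TZVP//B3LYP-D3(BJ)/def2-SVP in the gas phase. Enthalpy comes next, with a barrier of 22.6 kcal/mol in enthalpy above the separated molecules at ωB97M-V/def2-TZVP//B3LYP-D3(BJ)/def2-SVP in the gas phase. For free energy with harmonic modes, the computed figure is a barrier of 33.8 kcal/mol in free energy (harmonic, 1 atm) above the separated molecules at ωB97M-V/def2-TZVP//B3LYP-D3(BJ)/def2-SVP in the gas phase. Treating the low modes after Grimme leaves a barrier of 34.0 kcal/mol in free energy (low modes after Grimme, 1 atm) above the separated molecules at ωB97M-V/def2-TZVP//B3LYP-D3(BJ)/def2-SVP in the gas phase.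

Standard state means the reference amount of each species that a free energy is quoted for: a fixed gas pressure or a fixed concentration in moles per litre. Keeping the Grimme low modes, the molar standard state has a barrier of 32.1 kcal/mol in free energy (low modes after Grimme, 1 M) above the separated molecules at ωB97M-V/def2-TZVP//B3LYP-D3(BJ)/def2-SVP in the gas phase. The harmonic treatment at that standard state has a barrier of 31.9 kcal/mol in free energy (harmonic, 1 M) above the separated molecules at ωB97M-V/def2-TZVP//B3LYP-D3(BJ)/def2-SVP in the gas phase.

Where does the step lead? The geometry level records a reaction energy of -58.5 kcal/mol in electronic energy between the minima at the two ends of the path at B3LYP-D3(BJ)/def2-SVP in the gas phase. The path then ends with a reaction energy of -52.9 kcal/mol in electronic energy between the minima at the two ends of the path at ωB97M-V/def2-TZVP//B3LYP-D3(BJ)/def2-SVP in the gas phase. The step also has a reaction energy of -56.4 kcal/mol in electronic energy between the separate, relaxed molecules of the two sides at ωB97M-V/def2-TZVP//B3LYP-D3(BJ)/def2-SVP in the gas phase. The blind forecast of -55.0 kcal/mol for the reaction energy in electronic energy between the separate, relaxed molecules of the two sides at ωB97M-V/def2-TZVP//B3LYP-D3(BJ)/def2-SVP in the gas phase came out 1.4 kcal/mol too high, which counts as a hit.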